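In `CC[C@@:1]1(C)[CH:9]=[CH:6][C:4]1=O>>CC/[C:1](C)=[CH:9]/[CH:6]=[C:4]=O`, the one bond that has to break is C4-C1, and nothing new has to be joined. The other changes lie along the chain of atoms that remains: C4-C6 rises to a double bond, C9-C1 rises to a double bond, and C6-C9 drops to a single bond. The reactant holds a four-membered ring with a ketone group in it and a methyl and an ethyl group on one ring carbon. The product is an open chain that ends at the oxygen.

The step drawn here, read from left to right, is an electrocyclic ring opening of a cyclobutenone to a vinylketene.

A saddle point lies between these two structures. How high is it, and what becomes of that height as the kind of energy changes?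

What follows is electronic energy at ωB97M-V/def2-TZVP on geometries from B3LYP-D3(BJ)/def2-SVP in the gas phase, with each barrier counted from the reactant at its lowest located minimum, wherever nothing else is named. Passing from the ring to the open chain takes a 31.8 kcal/mol barrier at ωB97M-V/def2-TZVP//B3LYP-D3(BJ)/def2-SVP in the gas phase, in electronic energy, above the reactant at its lowest located minimum.

What does the vibrational ground state do to that height? Counting zero-point energy, the same saddle point carries a 30.2 kcal/mol barrier at ωB97M-V/def2-TZVP//B3LYP-D3(BJ)/def2-SVP in the gas phase, in electronic energy with zero-point energy, above the reactant at its lowest located minimum.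

And thermal energy? As enthalpy, the climb comes out as a 30.3 kcal/mol barrier at ωB97M-V/def2-TZVP//B3LYP-D3(BJ)/def2-SVP in the gas phase, in enthalpy, above the reactant at its lowest located minimum.

Free energy is the next kind to ask about, and here the step has a 29.7 kcal/mol barrier at ωB97M-V/def2-TZVP//B3LYP-D3(BJ)/def2-SVP in the gas phase, in free energy (harmonic, 1 atm), above the reactant at its lowest located minimum.

How are the soft vibrations handled in that number, and what else can be done with them? In the treatment of low modes after Grimme, each vibration's entropy lies between that of a harmonic oscillator and that of a free rotor, the softer vibrations standing closer to the rotor, while zero-point energy and enthalpy stay harmonic. With that treatment the step has a 30.0 kcal/mol barrier at ωB97M-V/def2-TZVP//B3LYP-D3(BJ)/def2-SVP in the gas phase, in free energy (low modes after Grimme, 1 atm), above the reactant at its lowest located minimum.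

One choice remains, the standard state. With the low-mode treatment, the other standard state gives a 30.0 kcal/mol barrier at ωB97M-V/def2-TZVP//B3LYP-D3(BJ)/def2-SVP in the gas phase, in free energy (low modes after Grimme, 1 M), above the reactant at its lowest located minimum. With the harmonic treatment, it gives a 29.7 kcal/mol barrier at ωB97M-V/def2-TZVP//B3LYP-D3(BJ)/def2-SVP in the gas phase, in free energy (harmonic, 1 M), above the reactant at its lowest located minimum.

Where does the step lead once the ring is open?

The step carries a reaction energy of -2.6 kcal/mol at ωB97M-V/def2-TZVP//B3LYP-D3(BJ)/def2-SVP in the gas phase, in electronic energy, between the minima at the two ends of the path.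

The geometry calculation gives a reaction energy of -5.5 kcal/mol at B3LYP-D3(BJ)/def2-SVP in the gas phase, in electronic energy, between the minima at the two ends of the path.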